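How high is the barrier for the moving ring on this pyrrole? We put the drawing on the board: `[cH:3]1ccc[c:7]([c:1]1-[c:5]1[c:11](cc(-c2ccccc2)[nH:2]1)-[c:4]1ccnc[cH:8]1)[Cl:10]`. Behind both energies and geometries stands OrbMol v2, which is a neural network potential. We read the moving part as the bond C1-C5, which joins the chlorophenyl ring to the pyrrole ring, and the drawing at the outset is also the drawing at the finish. The step is a biaryl-type turn through the plane. The pyridyl ring joins the pyrrole ring through C4, and a phenyl ring sits on the other carbon bonded to N2. Around C1-C5, C7 bears a chlorine, C3 bears a hydrogen, C11 bears an aryl ring and N2 bears a hydrogen. Going through the plane brings C7 past N2 and C3 past C11.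

The forecaster weighed the contacts on both flanks of the bond. The forecaster reasoned that the pyrrole ring splayed its outer bonds wide, which softened the meeting of Cl10 with H2 compared with a biaryl of benzene rings, and that the polar hydrogen on nitrogen felt a mild attraction to the chlorine. The harder contact, in that view, was H3 pressing against the pyridyl ring, which could turn away and present its face while leaving some strain behind. Conjugation between the pyrrole and the chlorophenyl ring was taken to recover a little energy in the flat form. The forecaster therefore settled on a moderate barrier, like that of a biaryl with a lone ortho group, nudged up by the pyridyl ring and down by the friendly chlorine contact. For the outset, the forecaster pictured a clearly twisted ring, held away from flatness by the chlorine and the neighbouring aryl, and held back from perpendicular by conjugation and the weak attraction to H2.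

Now the calculation speaks, and we read the geometry before the energy. The twist about C1-C5 is about 50° at the outset, 1° at the top and about 50° at the finish. The torsion C7-C1-C5-C11 measures -179° at the top. We continue with the bond and its neighbouring angle. C1-C5 passes from 1.47 Å through 1.48 Å at the top to 1.47 Å. At the outset the angle C1-C5-C11 is 130°, at the top 131°, at the finish 130°. Then we look at the pyridyl ring. C11-C4 turns as well on the way. Next come the contacts on both flanks. Where C7 passes N2, the nearest approach is Cl10···H2 at 2.22 Å. Where C3 passes C11, the nearest approach is H3···C4 at 2.28 Å. The potential imitates ωB97M-V in def2-TZVPD. We return now to our opening question. Values are gas-phase electronic energy, counted from the first minimum. The path passes over a saddle point 5.2 kcal/mol above the start. The path was traced from one initial conformer. Let us set the forecast beside the calculation. On the barrier the forecaster said 6.0 kcal/mol, which is 0.8 kcal/mol too high. The guess of 55° for the twist at the start was about 5° too wide. End minus start is 0.3 kcal/mol, too little to call one the lower. A second flat form, C7 beside C11, was left out.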